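`COC(=O)[c:3]1[n:4][n:11][cH:7][n:10][n:6]1.CO[C:8]#[CH:2]`

Let us start with what stands on the board. The ring has six atoms, with C3 and C7 as its two carbons and four nitrogens between them. C3 carries the ester group and C7 carries a hydrogen. In the alkyne, C8 carries the methoxy group and C2 carries a hydrogen. Here is the step as drawn: `COC(=O)[c:3]1[n:4][n:11][cH:7][n:10][n:6]1.CO[C:8]#[CH:2]>>COC(=O)[C@@:3]12[N:4]=[N:11][C@@H:7]([N:10]=[N:6]1)[CH:2]=[C:8]2OC`. The step drawn here, read from left to right, is a Diels-Alder reaction of an azine with an alkyne. We see that C3-C8 forms and C7-C2 forms. In the product, C3 and C7 are joined by three two-atom bridges: N4-N11, N6-N10 and C8-C2, each drawn as a double bond.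

Before any number, we ask what the structures promise. From the structures one would expect the ester group to lower the empty orbital of the ring and make it a better acceptor. The forecaster reasoned that the methoxy group would raise the filled orbital of the alkyne. The two partners should then be well matched, and the barrier should sit below that of a plain ring with a plain alkyne. The forecaster mistakenly thought the pairing as drawn would run against the natural polar match, and so expected it to cost some energy; in fact the pairing follows that match, joining the alkyne's nucleophilic carbon C2 to C7, the ring carbon far from the ester. For the reaction energy, the forecaster reasoned that two new carbon-carbon single bonds would be made at the cost of one alkyne pi bond and one ring pi bond. It expected the bridged framework to push back against that gain. The adduct should lie downhill but not deeply.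

Now to the climb itself. For the energies on our board, unless something else is named, barriers are counted from the separated molecules and given in electronic energy, in the gas phase, at ωB97M-V/def2-TZVP//B3LYP-D3(BJ)/def2-SVP. The calculation gives a barrier that comes to 12.3 kcal/mol above the separated molecules, in electronic energy at ωB97M-V/def2-TZVP//B3LYP-D3(BJ)/def2-SVP in the gas phase. On the height of this saddle point, the blind forecast of 16.0 kcal/mol for the barrier in electronic energy above the separated molecules at ωB97M-V/def2-TZVP//B3LYP-D3(BJ)/def2-SVP in the gas phase lies 3.7 kcal/mol over the calculated value.

We walk on from the bare electronic energy, one kind of energy at a time. With zero-point energy we stand at a barrier that comes to 13.5 kcal/mol above the separated molecules, in electronic energy with zero-point energy at ωB97M-V/def2-TZVP//B3LYP-D3(BJ)/def2-SVP in the gas phase. Enthalpy gives a barrier that comes to 12.8 kcal/mol above the separated molecules, in enthalpy at ωB97M-V/def2-TZVP//B3LYP-D3(BJ)/def2-SVP in the gas phase. The free energy of activation is the difference in free energy between the saddle point and the separated molecules, at a chosen temperature and standard state. Our free-energy column opens with a barrier that comes to 27.1 kcal/mol above the separated molecules, in free energy (harmonic, 1 atm) at ωB97M-V/def2-TZVP//B3LYP-D3(BJ)/def2-SVP in the gas phase. On the geometry's own footing, going from electronic energy to free energy (harmonic, 1 atm) at B3LYP-D3(BJ)/def2-SVP in the gas phase raises the barrier, counted from the separated molecules, by 14.8 kcal/mol. Treating the low modes after Grimme brings us to a barrier that comes to 27.2 kcal/mol above the separated molecules, in free energy (low modes after Grimme, 1 atm) at ωB97M-V/def2-TZVP//B3LYP-D3(BJ)/def2-SVP in the gas phase. Changing the standard state instead gives a barrier that comes to 25.2 kcal/mol above the separated molecules, in free energy (harmonic, 1 M) at ωB97M-V/def2-TZVP//B3LYP-D3(BJ)/def2-SVP in the gas phase. Making both changes at once, we write down a barrier that comes to 25.3 kcal/mol above the separated molecules, in free energy (low modes after Grimme, 1 M) at ωB97M-V/def2-TZVP//B3LYP-D3(BJ)/def2-SVP in the gas phase.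

Now we hold the structures still and change the method. Level after level on the same structures (the saddle point and the minima on both sides, from B3LYP-D3(BJ)/def2-SVP), the barrier in electronic energy above the separated molecules in the gas phase reads 5.4 kcal/mol at B3LYP-D3(BJ)/def2-SVP, 12.0 kcal/mol at B3LYP/6-31G(d), 8.9 kcal/mol at B3LYP-D3(BJ)/def2-TZVP, 10.3 kcal/mol at M06-2X/6-311+G(d,p) and 12.3 kcal/mol at ωB97M-V/def2-TZVP. We take each level in turn against the one that made the geometry. In the opening comparison, from B3LYP-D3(BJ)/def2-SVP to B3LYP-D3(BJ)/def2-TZVP//B3LYP-D3(BJ)/def2-SVP the barrier, counted from the separated molecules, rises by 3.5 kcal/mol; both barriers are in electronic energy in the gas phase. In the next, from B3LYP-D3(BJ)/def2-SVP to M06-2X/6-311+G(d,p)//B3LYP-D3(BJ)/def2-SVP the barrier, counted from the separated molecules, rises by 4.9 kcal/mol; both barriers are in electronic energy in the gas phase. In the remaining one, from B3LYP-D3(BJ)/def2-SVP to B3LYP/6-31G(d)//B3LYP-D3(BJ)/def2-SVP the barrier, counted from the separated molecules, rises by 6.6 kcal/mol; both barriers are in electronic energy in the gas phase.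

Where does the step lead? We write down a reaction energy that comes to -36.2 kcal/mol between the minima at the two ends of the path, in electronic energy at B3LYP-D3(BJ)/def2-SVP in the gas phase. Beside it we place a reaction energy that comes to -38.9 kcal/mol between the minima at the two ends of the path, in electronic energy at ωB97M-V/def2-TZVP//B3LYP-D3(BJ)/def2-SVP in the gas phase. The board also takes a reaction energy that comes to -50.3 kcal/mol between the separate, relaxed molecules of the two sides, in electronic energy at ωB97M-V/def2-TZVP//B3LYP-D3(BJ)/def2-SVP in the gas phase. The blind forecast of -20.0 kcal/mol for the reaction energy in electronic energy between the separate, relaxed molecules of the two sides at ωB97M-V/def2-TZVP//B3LYP-D3(BJ)/def2-SVP in the gas phase lies 30.3 kcal/mol over the calculated value.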